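`[CH3:1][OH:5].COC[C:8](c1cccc(C(F)(F)F)c1)=[O:4]`

Take the bonds that have to be made and broken, H1-C8, H5-O4, H1-C1 and O5-H5, and find them in the labelled reaction: `[CH3:1][OH:5].COC[C:8](c1cccc(C(F)(F)F)c1)=[O:4]>>[CH2:1]=[O:5].COC[C@@H:8](c1cccc(C(F)(F)F)c1)[OH:4]`. As drawn, from left to right, this step is an uncatalysed transfer of two hydrogens from an alcohol to a carbonyl group.

What are the two molecules? On the left you have methanol, `[CH3:1][OH:5]`, and a ketone, `COC[C:8](=[O:4])c1cccc(C(F)(F)F)c1`. Start with methanol. Its carbon C1 carries O5, H1 and two further hydrogens, and O5 carries H5. Those two further hydrogens stay on C1 on both sides of the equation. Now the ketone. What sits at its carbonyl carbon C8? You find three things there: the double bond to O4, a methoxymethyl group, and a benzene ring. That ring bears a trifluoromethyl group meta to C8. Neither the methoxymethyl group nor the ring has a bond on your list.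

Where does each hydrogen go? H1-C1 breaks and H1-C8 forms, which takes H1 from carbon to carbon. O5-H5 breaks and H5-O4 forms, which takes H5 from oxygen to oxygen. And the bonds between the heavier atoms? C1-O5 rises to a double bond, and C8-O4 drops to a single bond. Does any bond join the two molecules on the right? None does: C1 and C8 stay apart as drawn, and so do O4 and O5.

On the right you have formaldehyde, `[CH2:1]=[O:5]`, and a secondary alcohol, `COC[C@H:8]([OH:4])c1cccc(C(F)(F)F)c1`. What is new in the alcohol? C8 now bears the former H1, O4 now bears the former H5, and the structure is drawn with a defined configuration at C8.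

Counted from the separated molecules: electronic energies, gas phase, geometries from B3LYP-D3(BJ)/def2-SVP throughout. At B3LYP-D3(BJ)/def2-SVP this step's barrier is 22.0 kcal/mol, at ωB97M-V/def2-TZVP 30.7 kcal/mol: a move by +8.7 kcal/mol. Over 38 steps of the class, computed alike, that change has a median of +9.0 kcal/mol; its middle eight tenths run from +8.6 kcal/mol to +10.0 kcal/mol: this step lies inside that span. The barrier at B3LYP-D3(BJ)/def2-SVP with the class's median added came within 1.0 kcal/mol of the barrier at ωB97M-V/def2-TZVP in eight of ten or more of these steps: allow for as much on a next step of the class. For this step the sum is 31.0 kcal/mol and the barrier at ωB97M-V/def2-TZVP 30.7 kcal/mol: 0.3 kcal/mol apart, within the allowance.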